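`C[C:3](=O)[N:6](C)/[CH:1]=[N:8]/c1ccoc1`

Two nitrogens flank C1, a carbon bearing one hydrogen, and an acetyl group stands on one of those nitrogens: `C[C:3](=O)[N:6](C)/[CH:1]=[N:8]/c1ccoc1>>C[C:3](=O)[N:8](c1ccoc1)/[CH:1]=[N:6]/C`. The step drawn here, read from left to right, is a 1,3-shift of an acyl group between the two nitrogens of an amidine.

Take the left-hand molecule group by group. N6 carries three groups: the acetyl group, bonded through its carbonyl carbon C3; a methyl group; and C1, reached by a single bond. C1 is joined to N8 by a double bond. N8 has one further substituent, a ring. That ring is a furan, five atoms of which one is oxygen and four are carbon. The ring carbon bonded to N8 has no bond to the ring oxygen. Besides N6, C3 bears a methyl group and its carbonyl oxygen. N8 bears no carbonyl group in this molecule. Neither nitrogen bears a hydrogen, and no hydrogen changes place in this step.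

The four reacting atoms are C1, C3, N6 and N8. One bond breaks and one forms: C3-N6 breaks, and C3-N8 is the new bond. The acetyl group thus passes as a unit from the nitrogen with the methyl group to the nitrogen with the furan ring. Between the same atoms, N6-C1 rises to a double bond and C1-N8 drops to a single bond. In the product N8 bears the acetyl group, the furan ring and C1, while N6 bears its methyl group and the new double bond to C1.

Electronic energies in the gas phase, barriers from the reactant at its lowest located minimum; both levels on geometries from B3LYP-D3(BJ)/def2-SVP. Between B3LYP-D3(BJ)/def2-SVP and ωB97M-V/def2-TZVP this step's barrier moves by +0.4 kcal/mol: from 41.1 kcal/mol to 41.5 kcal/mol. In its class, 68 steps computed alike, the same change comes to +1.3 kcal/mol in the median and to between +0.6 kcal/mol and +2.0 kcal/mol in eight of ten: this step lies under the lower end of that span. The barrier at B3LYP-D3(BJ)/def2-SVP with the class's median added came within 0.7 kcal/mol of the barrier at ωB97M-V/def2-TZVP in eight of ten or more of these steps: allow for as much on a next step of the class. For this step the sum is 42.4 kcal/mol and the barrier at ωB97M-V/def2-TZVP 41.5 kcal/mol: 0.9 kcal/mol apart, outside the allowance; taken as it is, the barrier at B3LYP-D3(BJ)/def2-SVP misses that at ωB97M-V/def2-TZVP by 0.4 kcal/mol; this step is itself among the 68 steps counted.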